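A: The forecaster could see the structures, the bonds that change, the level and the medium; it could see no number of the calculation. The drawing it worked from: `n1c2c(cc(cc2)Br)cc(c1OC)[C@H]([C@@](O)(CC[N:1](CCC[CH2:3][Br:8])C)c1cccc2c1cccc2)c1ccccc1>>Brc1ccc2nc(c(cc2c1)[C@@H](c1ccccc1)[C@@](CC[N+:1]1(CCC[CH2:3]1)C)(c1cccc2c1cccc2)O)OC.[Br-:8]`. The change drawn is a displacement of bromide by an amine of the same chain, which closes a ring.

B: What can anyone read off the drawing?

A: N1 carries a methyl group, the chain to the carbinol carbon, and a four-carbon chain that has Br8 on its terminal carbon, C3. N1-C3 forms and C3-Br8 breaks. The product holds a five-membered ring of one nitrogen and four carbons, with a positive formal charge on that nitrogen, beside a bromide anion.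

B: How did the forecaster reason toward a barrier?

A: The forecaster reasoned that two neutral groups become an ion pair in the gas phase, with nothing to ease the growing charges. It reasoned that this separation of charge would weigh on the barrier. The short tether should bend the attack from a straight line at a small extra cost. The trialkylamine nitrogen and the bromide on a primary carbon should make the step easier.

B: And the hydroxyl group?

A: The forecaster thought the hydroxyl group might lose a weak contact to the nitrogen lone pair, which would raise the barrier. Swung toward the departing bromide, it should lower the barrier instead. The forecaster expected these effects roughly to cancel.

B: What geometry did that suggest?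

A: The forecaster pictured a late transition state with much of the charge separated, so the carbon-bromine bond should be stretched well beyond its normal length and the forming N1-C3 bond should be fairly short.

B: Now the calculation. What stands behind its numbers?

A: Behind both geometries and energies stands a neural network potential named OrbMol v2. The measure is gas-phase electronic energy, from the reactant-side minimum.

B: How high does the barrier lie?

A: The calculation gives a 19.5 kcal/mol barrier. The blind guess of 22.0 kcal/mol for the barrier lies 2.5 kcal/mol over the calculated value. The path began from one starting conformer.

B: And the balance of the whole step?

A: For the two sides there is a reaction energy of -10.4 kcal/mol, from one end of the path to the other, with the products still together as an ion pair.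

B: How far have the two bonds changed at the saddle point?

A: Wiberg bond orders were taken from GFN2-xTB. The optimised structure has a bond order of 0.29 for N1-C3 in the transition state and a bond order of 0.58 for C3-Br8. By these bond orders, the transition state lies earlier than the forecaster pictured.

B: Then the lengths, with the forming bond next.

A: Computed values are N1-C3 at 1.53 Å at the path's end and N1-C3 at 2.09 Å at the saddle. The guess of 2.05 Å for N1-C3 is 0.04 Å shorter than the calculated value.

B: And the bond that breaks?

A: Here the calculation sets C3-Br8 at 1.96 Å at the start of the path, beside a C3-Br8 separation of 2.47 Å in the transition state. The forecast of 2.50 Å for C3-Br8 is 0.03 Å longer than the calculated value. The potential was fitted to ωB97M-V/def2-TZVPD.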